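`[H]/N=[C:1](\[N:6]=[C:3](N)N)[O:5]N`

Two bonds carry this rearrangement: C3-O5 forms and C1-O5 breaks. In the reactant `[H]/N=[C:1](\[N:6]=[C:3](N)N)[O:5]N` the oxygen O5, which also bears an amino group, is attached to C1. C1 in turn holds an imino group and is joined through N6 to C3, the carbon with two amino groups. In the product `N=[C:1]=[N:6][C:3](N)(N)[O:5]N` the same oxygen stands on C3, and the drawn structure shows that C3-N6 drops to a single bond while C1-N6 rises to a double bond. The whole change is written as `[H]/N=[C:1](\[N:6]=[C:3](N)N)[O:5]N>>N=[C:1]=[N:6][C:3](N)(N)[O:5]N`. The oxygen therefore passes from one carbon neighbour of N6 to the other, and the reacting atoms C1, N6, C3 and O5 form a ring of four atoms at the transition state.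

Three things are open for a migration of this kind. How far apart do O5 and its two carbon partners stand along the way? Where on the path does the transition state lie? How high is the climb to it?

Two conventions are needed for what comes next. For the energies, barriers are counted from the minimum at the reactant end of the path; unless something else is named they are given in electronic energy, in the gas phase, at B3LYP-D3(BJ)/def2-SVP. For the bonding, by bond order is meant the Wiberg bond order in the IAO basis, by charge the IAO charge.

The discussion starts at a point toward the reactant end, where the thing to look at is the distance of O5 from each of the two carbons and what each contact is worth as a bond. The calculation gives that at 25% of the stretch of the path in which the bonds change the electronic energy at B3LYP-D3(BJ)/def2-SVP in the gas phase is 30.6 kcal/mol above the minimum at the reactant end of the path, with C3-O5 at 2.21 Å (bond order 0.07), C1-O5 at 1.49 Å (0.82).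

The next place to inspect is the top of the profile. The quantities of interest there are again the two distances from O5 and the two bond orders, now set beside the energy of the saddle point itself. According to the calculation, at 59% of that stretch the energy is 50.1 kcal/mol, with C3-O5 at 1.98 Å (bond order 0.35), C1-O5 at 1.98 Å (0.30). On the location of this point, judged by how far the bond changes have come, the transition state is central. As to whether the path shows any pause between the two events at oxygen, the calculation finds that along the path the bonds change in one stage. On the relative progress of the two bonds at the saddle point, C1-O5 is further along than C3-O5 at the transition state.

What remains is the height of the climb and how it depends on the method used for the energy. On the geometries of the path itself the calculation gives a barrier of 50.1 kcal/mol in electronic energy above the minimum at the reactant end of the path at B3LYP-D3(BJ)/def2-SVP in the gas phase. A single-point treatment on the same geometries gives a barrier of 51.8 kcal/mol in electronic energy above the minimum at the reactant end of the path at ωB97M-V/def2-TZVP//B3LYP-D3(BJ)/def2-SVP in the gas phase.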